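How does the boron group in this allyl compound travel from one end of the carbon chain to the other, and what does the path look like?

Good question. Begin with the drawing: `C[B:5](C)[CH2:2]/[CH:3]=[CH:7]\c1ccc(Br)cc1>>C[B:5](C)[C@@H:7](c1ccc(Br)cc1)[CH:3]=[CH2:2]`. On the left, B5 carries two methyl groups and sits on the methylene carbon C2. Next to C2 stands C3, joined by a double bond to C7, and C7 carries the bromophenyl ring. On the right, B5 still carries both methyl groups but sits on C7, next to the ring, and C2 is the methylene end of a vinyl group. B5-C7 forms and B5-C2 breaks. C2-C3 rises to a double bond and C3-C7 drops to a single bond.

As drawn, from left to right, this step is a 1,3-borotropic shift of an allylboron compound.

From these structures one would expect a cyclic arrangement, with B5 bound to C2 and C7 at once. The forecaster reasoned that the empty orbital on boron would overlap with the alkene electrons. It reasoned that this overlap should make the shift easy. The forecaster expected the alkene to lose its conjugation with the ring. That loss should make the step somewhat uphill and should push the transition state toward the middle of the path. The forecaster pictured one passage through one cyclic transition state, in a single continuous stage. It reasoned that B5-C2 and B5-C7 should change in concert, with neither bond ahead. It also guessed a height for the barrier from all this.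

Now let us follow the atoms. What follows is electronic energy at B3LYP-D3(BJ)/def2-SVP in the gas phase wherever nothing else is named, with each barrier counted from the minimum at the reactant end of the path. By bond order is meant the Wiberg bond order in the IAO basis, by charge the IAO charge.

With your eye on B5, C7 and C2, at 24% of the stretch of the path in which the bonds change the electronic energy at B3LYP-D3(BJ)/def2-SVP in the gas phase is 9.9 kcal/mol above the minimum at the reactant end of the path, with B5-C7 at 2.37 Å (bond order 0.22), B5-C2 at 1.63 Å (0.85).

Where does the transition state lie?

The transition state lies at 56% of the stretch of the path in which the bonds change. The blind forecast that the transition state would be central holds: judged by how far the bond changes have come, the transition state is central.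

The climb to that saddle comes out as a barrier in electronic energy above the minimum at the reactant end of the path at B3LYP-D3(BJ)/def2-SVP in the gas phase that comes to 16.1 kcal/mol. Beside it stands a barrier in electronic energy above the minimum at the reactant end of the path at ωB97M-V/def2-TZVP//B3LYP-D3(BJ)/def2-SVP in the gas phase that comes to 13.0 kcal/mol. On the height of the climb, the blind forecast of 15.0 kcal/mol for the barrier in electronic energy above the minimum at the reactant end of the path at B3LYP-D3(BJ)/def2-SVP in the gas phase was 1.1 kcal/mol too low, which counts as a hit.

Do B5-C7 and B5-C2 change together or one after the other?

B5-C7 reaches half of its change at 49% of the stretch of the path in which the bonds change, and B5-C2 reaches half of its change at 58% of that stretch. The blind forecast that the two bonds would change together along the path has the numbers leaning against it: they put B5-C7 ahead, though not by enough on every measure for a firm call.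

Turning to the shape of the path, the forecast that the path would run in one stage does not hold: the path runs in two stages through a single transition state, with no minimum between them.

Returning to B5, at 99% of the stretch of the path in which the bonds change the electronic energy at B3LYP-D3(BJ)/def2-SVP in the gas phase is 7.9 kcal/mol above the minimum at the reactant end of the path, with B5-C7 at 1.61 Å (bond order 0.89), B5-C2 at 2.57 Å (0.14).

The point at 99% of that stretch is not the path's end: its energy stands 3.1 kcal/mol above the minimum at the product end of the path. The whole step carries a reaction energy of 4.8 kcal/mol in electronic energy between the minima at the two ends of the path at B3LYP-D3(BJ)/def2-SVP in the gas phase.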